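In `[H]/N=[C:1](\[O:2]O)[NH:6][CH:5]=C>>C=[CH:5][O:2]O.N=[C:1]=[NH:6]`, C5-O2 forms, N6-C5 breaks and C1-O2 breaks. This step is classed by the bonds that change in it: a carbon-oxygen bond forms, a carbon-nitrogen bond breaks, a carbon-oxygen bond breaks and a carbon-nitrogen single bond becomes a double bond; the other members are steps that start from one molecule, taken from two public data sets and computed anew, that share this pattern. In the steps of one class the same bonds change and the same ones share an atom; the members have at most 10 non-hydrogen atoms.

The starting molecule is one open chain built around C1, which has three neighbours: an unlabelled imine nitrogen bearing one hydrogen, held by a double bond, then O2 and N6, each held by a single bond. O2 is the inner oxygen of a hydroperoxy group, whose outer oxygen bears a hydrogen. N6 bears one hydrogen and links C1 to C5. C5 bears one hydrogen and is the inner carbon of a vinyl group, double-bonded to a terminal methylene. The reacting atoms lie along one chain, O2, C1, N6, C5, and the new C5-O2 bond joins its two ends. At the saddle point these reacting atoms form a ring of four atoms.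

One molecule gives two. In `C=[CH:5][O:2]O`, vinyl hydroperoxide, the new C5-O2 bond means that C5 now bears the hydroperoxy group in place of N6. The other product is the carbodiimide `N=[C:1]=[NH:6]`: N6-C1 rises to a double bond, C1 now bears a double bond to each nitrogen, and N6 is left with one hydrogen.

Measured from the minimum at the reactant end of the path, the two barriers share one level, B3LYP-D3(BJ)/def2-SVP, which also gave geometries and harmonic frequencies; the gas counts as ideal, 1 atm, 298.15 K; in this class one molecule passes through the saddle point. The Gibbs free energy of activation is the electronic barrier plus the changes in zero-point energy and thermal enthalpy, plus the entropy term, which is minus the temperature times the change in entropy. -3.3 kcal/mol: that is the correction of this step, whose barrier is 76.7 kcal/mol in electronic energy and 73.4 kcal/mol in free energy. The class is counted over 134 steps: their median correction is -2.9 kcal/mol, and four in five of them fall between -4.4 kcal/mol and -1.5 kcal/mol; the step told here lies inside that range. The rule to carry over: electronic barrier less 2.9 kcal/mol gives the barrier in free energy, within 1.5 kcal/mol for at least four in five counted steps. For this step the median correction gives 73.8 kcal/mol, the computed barrier 73.4 kcal/mol: a gap of 0.4 kcal/mol, inside the margin.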